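`CC(=O)[C:3]#[N+:9][O-:8].C1CC1[C:7]#[CH:5]`

Read from the structures alone, an acetyl group sits on C3 and a cyclopropyl group on C7 in `CC(=O)[C:3]#[N+:9][O-:8].C1CC1[C:7]#[CH:5]>>CC(=O)[c:3]1[n:9][o:8][cH:5][c:7]1C1CC1`. The step drawn here, read from left to right, is a 1,3-dipolar cycloaddition of a nitrile oxide to an alkyne. The left side holds two molecules. One is the nitrile oxide: the carbonyl carbon of the acetyl group is joined to C3, C3 is joined by a triple bond to N9, which carries a formal positive charge, and N9 is joined to O8, which carries a formal negative charge. The other is a terminal alkyne, in which C7 and C5 share a triple bond and C5 bears one hydrogen. The right side holds one molecule, an isoxazole, and it carries no formal charges. Its ring has five members: one nitrogen, one oxygen and three carbons. The ring runs C3, N9, O8, C5, C7 and back to C3, with the acetyl group on C3, the hydrogen on C5 and the cyclopropyl group on C7. Two bonds are new on the product side: C3-C7 forms between the carbon of the nitrile oxide and the alkyne carbon bearing the cyclopropyl group, and O8-C5 forms between the oxygen and the alkyne carbon bearing hydrogen. Both triple bonds are gone as such: C3-N9 and C7-C5 stand in the product as ring bonds. The geometries come from B3LYP-D3(BJ)/def2-SVP and stay the same at both levels; a reaction energy is the difference between the separate, relaxed molecules of the two sides; the energies are electronic, in the gas phase. At B3LYP/def2-SVP this step's reaction energy is -76.4 kcal/mol; at B3LYP-D3(BJ)/def2-SVP it is -82.8 kcal/mol; the shift is -6.4 kcal/mol. Within the class, over 231 counted steps, shifts run from -8.5 kcal/mol to -5.4 kcal/mol in eight cases of ten, with a median of -7.0 kcal/mol; among those counted, this step lies inside that span. For a further step in this class, its reaction energy at B3LYP/def2-SVP less 7.0 kcal/mol stands for the one at B3LYP-D3(BJ)/def2-SVP, give or take 1.6 kcal/mol, as far as that span reaches from the median; the margin tells how well the one level can stand in for the other in this class, not how accurate either is. For this step the rule yields -76.4 kcal/mol less 7.0 kcal/mol, that is -83.4 kcal/mol; the value computed at B3LYP-D3(BJ)/def2-SVP is -82.8 kcal/mol; the difference, 0.6 kcal/mol, is inside the margin.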